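Let us start with what the forecaster has on the board and what it lacks. It has the drawn reactant, `C/[C:4]([C:1]#N)=[C:7](\C)[CH:3]=O`, the two drawn products, `C[C:4]#[C:7]C` and `N#[C:1][CH:3]=O`, and the list of bonds that change. It has no energy, no length and no bond order from any calculation.

We read the drawing for ourselves. C4 and C7 are the two carbons of the double bond, and each carries a methyl group. C4 also carries the cyano group through C1. C7 carries the formyl group through C3. In the step, C3-C1 forms, C7-C3 breaks and C4-C1 breaks. What stays of the alkene is the alkyne `C[C:4]#[C:7]C`, and the two departing groups leave joined to each other as `N#[C:1][CH:3]=O`. The four reacting atoms, C4, C7, C3 and C1, form a ring of four atoms at the transition state.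

Now the reasoning from the structures alone. The forecaster pictured the cyano group migrating from C4 onto the formyl carbon while the alkyne is expelled. The forecaster reasoned that the reactant gives up the conjugation of both groups through the double bond, and it reasoned that the alkyne is a costly unit to make. It therefore expected a transition state that sits late and looks like the products. In the forecaster's view the narrow ring would demand a good deal of distortion, and the barrier should be set by that distortion on top of the cost of the products. For the lengths, the forecaster expected C3-C1 to be stretched beyond a full single bond, and it expected C7-C3 to be clearly beyond a single bond though short of full separation.

We turn to the computed path, geometry first. The new bond ends as C3-C1 at 1.47 Å at the product end of the path, and at the saddle point we find C3-C1 at 1.71 Å at the transition state. On that distance, the forecast of 1.95 Å for C3-C1 came out 0.24 Å too long.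

The next bond is the one that holds the formyl group. It starts as C7-C3 at 1.49 Å at the reactant end of the path, and the optimised saddle point has C7-C3 at 1.64 Å at the transition state. The forecast of 2.15 Å for C7-C3 came out 0.51 Å too long.

The third bond, the one to the cyano carbon, goes from C4-C1 at 1.44 Å at the reactant end of the path to C4-C1 at 2.10 Å at the transition state. Set side by side, C4-C1 at the transition state, 2.10 Å, is longer than C7-C3, 1.64 Å.

How far has each bond come? One convention before we answer: the charges are IAO charges and the bond orders are of Wiberg's kind, in the IAO basis, at B3LYP-D3(BJ)/def2-SVP. On that footing C3-C1 has made 66% of its change in bond order at the transition state, and C7-C3 has made 32% of its change in bond order. For the cyano side, C4-C1 has made 76% of its change in bond order. The bond between the two alkene carbons shows a C7-C4 bond order of 2.03. As to sequence, along the path C4-C1 changes before C7-C3, and along the path C7-C3 lags behind C3-C1. Still, along the path the bonds change in one stage, with a synchronicity of 0.77 at the transition state. Over the set, the three forming and breaking bonds have made 58% of their change in bond order on average at the transition state. Where that places the saddle point along the path: the blind forecast that the transition state would be late does not hold: the transition state is central.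

That leaves the energies, and they need their convention: barriers are counted from the minimum at the reactant end of the path; unless something else is named they are given in electronic energy, in the gas phase, at ωB97M-V/def2-TZVP//B3LYP-D3(BJ)/def2-SVP. Between the two ends we have a reaction energy in electronic energy between the minima at the two ends of the path at ωB97M-V/def2-TZVP//B3LYP-D3(BJ)/def2-SVP in the gas phase that comes to 43.6 kcal/mol. For the climb to the four-atom ring the calculation gives a barrier of 93.9 kcal/mol in electronic energy above the minimum at the reactant end of the path at ωB97M-V/def2-TZVP//B3LYP-D3(BJ)/def2-SVP in the gas phase. Against this number, the blind forecast of 68.0 kcal/mol for the barrier in electronic energy above the minimum at the reactant end of the path at ωB97M-V/def2-TZVP//B3LYP-D3(BJ)/def2-SVP in the gas phase came out 25.9 kcal/mol too low.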